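I start from the drawing: `COC[C:4](=[O:1])[C@:2]1([O-:8])CC[CH2:3]1>>COC[C@@:4]1([O-:1])[C:2](=[O:8])CC[CH2:3]1`. C2 sits in a four-membered ring and carries the alkoxide oxygen O8. C4 is the carbonyl carbon bonded to C2, and it bears O1 and a methoxymethyl group. C3 is a ring methylene bonded to C2.

The step drawn here, read from left to right, is an alpha-ketol rearrangement of an alkoxide, a carbon group passing from the carbinol carbon to the carbonyl carbon.

Now the bonds. C3-C4 forms. C2-C3 breaks. C4-O1 drops to a single bond. O8-C2 rises to a double bond. The structure on the right holds a five-membered ring with a ketone in it. I have my questions. How long are the two carbon-carbon bonds at the transition state? How far has each come? How high is the barrier?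

I fix my terms: by bond order is meant the Wiberg bond order in the IAO basis, by charge the IAO charge, at B3LYP-D3(BJ)/ma-def2-SVP (with p functions on hydrogen). For scale, I take the ends of the path, with C2-C3 measuring 1.60 Å at the reactant end of the path and C3-C4 measuring 1.55 Å at the product end of the path. Then the saddle point. The optimised structure has C3-C4 at 2.23 Å and C2-C3 at 2.03 Å at the transition state. For the same two bonds I read a bond order of 0.28 for C3-C4 and a bond order of 0.42 for C2-C3. C3-C4 stands at 27% of its change in bond order, and C2-C3 stands at 53% of its change in bond order. On average the two forming and breaking bonds stand at 40% of their change in bond order.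

What about the two carbon-oxygen bonds? I find a bond order of 1.43 for O8-C2 and a bond order of 1.52 for C4-O1.

And the charge on the carbon that moves? C3 carries a charge of -0.29 e on C3 at the reactant end of the path and then a charge of -0.36 e on C3 at the transition state. At C4, the carbon it attacks, I read a charge of 0.36 e on C4 at the reactant end of the path and then a charge of 0.29 e on C4 at the transition state.

Where does the saddle point lie between the two ends? The transition state is central. What shape does the path take? The path has a single stage.

Now the height. Unless something else is named, an energy here is an electronic energy at ωB97M-V/def2-TZVP on geometries from B3LYP-D3(BJ)/ma-def2-SVP (with p functions on hydrogen) in a conductor-like polarizable continuum model of water and a barrier is counted from the minimum at the reactant end of the path; the geometries were optimised in that medium too. The calculation gives a barrier of 12.7 kcal/mol at ωB97M-V/def2-TZVP//B3LYP-D3(BJ)/ma-def2-SVP (with p functions on hydrogen) in a conductor-like polarizable continuum model of water, in electronic energy, above the minimum at the reactant end of the path. Where does the step end? It ends with a reaction energy of -19.7 kcal/mol at ωB97M-V/def2-TZVP//B3LYP-D3(BJ)/ma-def2-SVP (with p functions on hydrogen) in a conductor-like polarizable continuum model of water, in electronic energy, between the minima at the two ends of the path.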